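`C[C@@:2]1(c2ccncc2)[CH2:1][C:3](=O)[O:8]1`

Two bonds have to break, C1-C3 and C2-O8, and in the same step C1-C2 rises to a double bond and O8-C3 rises to a double bond: `C[C@@:2]1(c2ccncc2)[CH2:1][C:3](=O)[O:8]1>>C[C:2](c1ccncc1)=[CH2:1].O=[C:3]=[O:8]`. Each of these bonds is a side of the reactant's ring, and no bond is drawn between two atoms that were apart in the reactant.

The reactant, `C[C@@]1(c2ccncc2)CC(=O)O1`, is a neutral cyclic ester, and its ring holds four atoms. The labelled form, `C[C@@:2]1(c2ccncc2)[CH2:1][C:3](=O)[O:8]1`, gives the connections: C2 is joined to C1, C1 to C3, C3 to O8, and O8 back to C2, which closes the ring. C2 carries two groups outside the ring, a methyl group and a pyridine ring, and the pyridine ring is attached through its carbon para to the ring nitrogen. With C1 and O8 as its other neighbours, C2 has four different groups and is a stereocentre as drawn. C1 is a methylene carbon with two hydrogens. C3 is the carbonyl carbon of the ester, with its carbonyl oxygen outside the ring, and O8 is the ester oxygen.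

Two molecules stand on the product side, and every atom of the reactant is found in one of them. The first, `[CH2:1]=[C:2](C)c1ccncc1`, is an alkene. In it, C2 keeps the methyl group and the pyridine ring, and C1 is a methylene end that keeps both of its hydrogens. The pyridine ring is drawn the same on both sides of the reaction, and the stereocentre of the reactant is gone from this alkene. The second, `O=[C:3]=[O:8]`, is carbon dioxide: its carbon is C3, which holds the carbonyl oxygen of the reactant on one side and O8 on the other.

This reaction's class has a card, which rests on 30 reactions of our own computing; each is, as drawn, a loss of carbon dioxide from a beta-lactone ([2+2] cycloreversion to an alkene), and has a path that joins its two ends; all of them start from a 4,4-disubstituted beta-lactone, and vary in the group on the ring carbon of the beta-lactone that bears the ring oxygen and a methyl group. A barrier counts from the minimum at the reactant end of the path; all energies are electronic, at ωB97M-V/def2-TZVP//B3LYP-D3(BJ)/def2-SVP in the gas phase. Eight of ten barriers of the card lie between 36.6 kcal/mol and 41.0 kcal/mol; the median is 38.9 kcal/mol. Tried on its own members, each left out in turn, the median of the others misses the calculated barrier by 1.5 kcal/mol on the mean; 70% of these estimates lie within two kcal/mol. This reaction's own estimate, made without it, is 38.9 kcal/mol. The barrier from the calculation itself is 39.5 kcal/mol. This barrier lies inside the span in which eight of ten of the card's barriers lie. The estimate came out 0.6 kcal/mol too low, a miss smaller than the card's mean error of 1.5 kcal/mol. At the saddle point, for C1-C3 the card's middle eight tenths run from 1.69 Å to 1.76 Å, the card's estimate is 1.73 Å, the calculated length 1.74 Å; for C2-O8 the card's middle eight tenths run from 2.18 Å to 2.29 Å, the card's estimate is 2.23 Å, the calculated length 2.21 Å. As judged by how far its bonds have changed, the saddle point is central.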